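Read off, as you look at this drawing, which groups sit on the reacting atoms: `C1C[C:7]1=[O:6].O=[CH:1][NH2:2]>>C1C[CH:7]1[OH:6].O=[C:1]=[NH:2]`. In this step, as in every member of its class, a carbon-hydrogen bond forms, a hydrogen-oxygen bond forms, a carbon-hydrogen bond breaks, a hydrogen-nitrogen bond breaks, a carbon-nitrogen single bond becomes a double bond and a carbon-oxygen double bond becomes a single bond; the members are steps that start from two molecules, all from a public data set and recomputed here. In the steps of one class the same bonds change and the same ones share an atom; the members have at most 9 non-hydrogen atoms.

What do you have on the left? One molecule is cyclopropanone, a three-membered carbon ring. Its reacting carbon, C7, is a ring atom joined to two methylene carbons, and it carries O6 as the carbonyl oxygen. The other molecule is formamide. Its reacting carbon, C1, bears a carbonyl oxygen, the hydrogen H1 and the nitrogen N2, and it carries no carbon group at all. N2 has two hydrogens, and H2 is the one that takes part in this step.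

Where does each hydrogen go? H1 passes from carbon to carbon: C1-H1 breaks and C7-H1 forms. H2 passes from nitrogen to oxygen: N2-H2 breaks and O6-H2 forms. C1-N2 rises to a double bond, and C7-O6 drops to a single bond. At the transition state, C7, H1, C1, N2, H2 and O6 form a ring of six atoms.

What is new on the right? In cyclopropanol, C7 now bears the former H1 and a hydroxyl group. In isocyanic acid, C1 now bears two double bonds, one to its oxygen and one to N2.

On geometries from B3LYP-D3(BJ)/def2-SVP throughout: electronic energies in the gas phase, with barriers from the separated molecules. The barrier of this step: 29.3 kcal/mol at B3LYP/def2-SVP; 25.9 kcal/mol at B3LYP-D3(BJ)/def2-SVP; the move, -3.4 kcal/mol. For that change the class's median is -4.5 kcal/mol over 47 steps computed alike; eight of ten lie between -6.1 kcal/mol and -3.6 kcal/mol; this step lies over the upper end of that span. The barrier at B3LYP-D3(BJ)/def2-SVP of a next step computed alike is estimated by its barrier at B3LYP/def2-SVP with the class's median added, give or take 1.6 kcal/mol: of the steps counted, eight of ten or more bear that out. On this step itself the barrier at B3LYP/def2-SVP lies 3.4 kcal/mol from the one at B3LYP-D3(BJ)/def2-SVP; the median added brings it to 24.8 kcal/mol, 1.1 kcal/mol away: within the allowance; the allowance is the longer of the span's two sides from the median, so a step beyond the end nearer the median can still lie within the allowance. This step is one of the 47 steps counted.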